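Start from the drawing: `C[C-:9](C)[N+:8]#[C:7]c1ccc(F)cc1.C[N:6]=[CH2:2]>>C[C:9]1(C)[N:8]=[C:7](c2ccc(F)cc2)[CH2:2][N:6]1C`. One partner, `C[C-:9](C)[N+:8]#[C:7]c1ccc(F)cc1`, has the chain C7, N8, C9, with a 4-fluorophenyl group on C7 and two methyl groups on C9; N8 carries the formal plus charge and C9 the formal minus. The other partner, `[CH2:2]=[N:6]C`, has a methyl group on N6 and a methylene end at C2. The product, `C[N:6]1[CH2:2][C:7](c2ccc(F)cc2)=[N:8][C:9]1(C)C`, has a five-membered ring. Two bonds form, C7-C2 and C9-N6, C7-N8 drops from a triple to a double bond, and C2-N6 drops to a single bond.

The hydrogen member starts from `[CH:7]#[N+:8][C-:9](C)C`: the same partner with hydrogen on C7 in place of the 4-fluorophenyl group, meeting the same second partner. That is the one change. It stands directly on C7, an atom that gains a bond. C9, which also gains a bond, is two bonds away from C7, with N8 between them.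

Open questions for later: which way does the swap move the barrier, and by how much? What happens at C7, where the group sits? What about C9-N6, away from the change? Where does each step end?

The level is ωB97M-V/def2-TZVP//B3LYP-D3(BJ)/def2-SVP in the gas phase, the energies are given in electronic energy and a barrier is counted from the separated molecules, unless something else is named. For the swap itself, going from the hydrogen member to the 4-fluorophenyl member lowers the barrier in electronic energy above the separated molecules at ωB97M-V/def2-TZVP//B3LYP-D3(BJ)/def2-SVP in the gas phase by 1.1 kcal/mol, from 2.7 kcal/mol to 1.6 kcal/mol.

Now the two saddle points, side by side. The charges are IAO charges and the bond orders are of Wiberg's kind, in the IAO basis, at B3LYP-D3(BJ)/def2-SVP. As for the position along the path, the transition state is early in both members. C7-C2 is the bond to look at next, with the change sitting on one of its ends; then C9-N6. How far have these two bonds come in each member, how evenly, and what charges sit on C9, C2 and N6? The two members are about the same in the mean share of their change in bond order that the two forming bonds have made, the charge on C9, the charge on C2, the charge on N6 and the synchronicity, all at the transition state.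

Then C7 itself, the atom bearing the changed group. What charge does it carry at the saddle point? In the calculation, the charge on C7 at the transition state of the hydrogen member, -0.14 e, is more negative than that at the transition state of the 4-fluorophenyl member, -0.02 e.

Where do the two steps end, once the ring has closed? The reaction energy in electronic energy between the separate, relaxed molecules of the two sides at ωB97M-V/def2-TZVP//B3LYP-D3(BJ)/def2-SVP in the gas phase for the hydrogen member, -68.4 kcal/mol, is higher than that for the 4-fluorophenyl member, -70.3 kcal/mol.

Last entry for these notes: the barriers on the geometry's own energies. The barrier in electronic energy above the separated molecules at B3LYP-D3(BJ)/def2-SVP in the gas phase for the hydrogen member, 0.1 kcal/mol, is higher than that for the 4-fluorophenyl member, -1.4 kcal/mol.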